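`[CH2:9]=[S+:2][O-:5].C/[CH:3]=[CH:6]\CO>>C[C@H:3]1[O:5][S:2][CH2:9][C@H:6]1CO`

`[CH2:9]=[S+:2][O-:5].C/[CH:3]=[CH:6]\c1cccc([N+](=O)[O-])c1>>C[C@H:3]1[O:5][S:2][CH2:9][C@H:6]1c1cccc([N+](=O)[O-])c1`

The two reactions shown share their class: either one, taken from left to right as drawn, is a 1,3-dipolar cycloaddition of a sulfine (a thiocarbonyl oxide) to an alkene.

One group separates the two reactions: the hydroxymethyl member carries a hydroxymethyl group on C6, and the 3-nitrophenyl member carries a 3-nitrophenyl group there. The left-hand side of each reaction holds two molecules. One is the sulfine, in which the methylene carbon C9 is double-bonded to S2, and S2, with a formal positive charge, bears O5, with a formal negative charge. The other is an alkene with the double bond C6-C3, a methyl group on C3 and the varied group on C6. The right-hand side holds one neutral molecule, a ring of five atoms running C3, O5, S2, C9, C6 and back to C3. Two bonds form in both members: C9-C6 and O5-C3. C9-S2 drops to a single bond, and C6-C3 drops to a single bond. The varied group sits directly on C6, an atom whose bonds change: on the left-hand side C6 is an alkene carbon, and on the right-hand side it is a ring carbon bonded to C9 and C3. In the hydroxymethyl member a methylene carbon is attached to C6, and that carbon bears the hydroxyl group. In the 3-nitrophenyl member a carbon of a benzene ring is attached to C6, and the nitro group stands at the meta position of that benzene ring.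

A reaction energy is, for both members, the difference between the separate, relaxed molecules of the two sides, left-hand side subtracted from right-hand side; the structures of reactants and products were optimised once, at B3LYP-D3(BJ)/def2-SVP, and both levels use them; reaction energies are ranked with their signs, the more negative being the lower, and not ranked at 1.0 kcal/mol or less apart; the reaction energies compared are electronic ones, for the gas phase. At B3LYP/def2-SVP the reaction energy of the hydroxymethyl member is -40.7 kcal/mol and that of the 3-nitrophenyl member -38.2 kcal/mol; the hydroxymethyl member's reaction energy is the lower of the two, by 2.5 kcal/mol. The hydroxymethyl member has a reaction energy of -47.6 kcal/mol at B3LYP-D3(BJ)/def2-SVP, the 3-nitrophenyl member one of -46.4 kcal/mol, so that the hydroxymethyl member lies 1.2 kcal/mol lower. Subtracting the hydroxymethyl member's reaction energy from the 3-nitrophenyl member's gives the energy of a formal exchange: the 3-nitrophenyl member's reaction forwards, the hydroxymethyl member's backwards. The step from B3LYP/def2-SVP to B3LYP-D3(BJ)/def2-SVP changes the reaction energy of the hydroxymethyl member by -6.9 kcal/mol and that of the 3-nitrophenyl member by -8.2 kcal/mol; with its sign, the difference is +2.5 kcal/mol before and +1.2 kcal/mol after the change, 1.3 kcal/mol apart. For this class the count runs over 495 pairs, which draw on 378 reactions: 0.5 kcal/mol is the median size of a difference's change, 9.3 kcal/mol that of a reaction energy's shift; in eight pairs out of ten the change is 1.2 kcal/mol or less; a lower member can be named at B3LYP/def2-SVP in 386 pairs: at B3LYP-D3(BJ)/def2-SVP the same member is lower in 357, the other in none, and the call is too close in 29; this pair was itself counted for the class. Looking ahead to the next pair of this class, the difference at B3LYP-D3(BJ)/def2-SVP can be put equal to the one at B3LYP/def2-SVP, a rule that is off by 1.2 kcal/mol or less eight times out of ten; the lower member stays the lower in 357 of 386 pairs that can be ranked; single reaction energies are shifted at least twice as much, 9.3 kcal/mol against 0.5 kcal/mol in the median; the accuracy of either level is not what these counts test. This pair's own difference changes by 1.3 kcal/mol between the two settings, outside the rule's 1.2 kcal/mol; and the hydroxymethyl member keeps the lower reaction energy from B3LYP/def2-SVP to B3LYP-D3(BJ)/def2-SVP.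

How often such an estimate holds was counted on some computed cases of the class; for further cases it may hold less often.

A basis as small as def2-SVP describes oxidised sulfur poorly. B3LYP-D3(BJ)/def2-SVP puts the reaction energies too low: on the same geometries ωB97M-V/def2-TZVP gives -39.5 kcal/mol for the hydroxymethyl member and -38.3 kcal/mol for the 3-nitrophenyl member.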